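Straight off the drawing of `C/[CH:3]=[CH:1]\N.O[CH2:6][CH3:9]>>O[CH:6]=[CH2:9].C[CH2:3][CH2:1]N`, the groups on the reacting atoms can be listed. C1 and C3 are the two carbons of the double bond in the alkene `C/[CH:3]=[CH:1]\N`: C1 carries an amino group and one hydrogen, C3 a methyl group and one hydrogen. The partner is ethanol, `[CH3:9][CH2:6]O`: C6 carries the hydroxyl group and two hydrogens, one of them H6, and C9 is its methyl carbon with three hydrogens, one of them H9. Neither molecule has a ring or a formal charge as drawn.

Steps of two public data sets, computed anew, with the same pattern of forming, breaking and order-changing bonds between the same elements make up its class.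

Now the step. Ethanol gives up two hydrogens, one from each of its carbons, and the alkene takes them up, one on each of its carbons. Two bonds break: C6-H6 and C9-H9. Two bonds form: H6-C3 and H9-C1. H6 thus ends on the carbon bearing the methyl group, and H9 on the carbon bearing the amino group. The bonds to oxygen and nitrogen stay as drawn. At the saddle point the reacting atoms form a ring of six atoms: C6, H6, C3, C1, H9 and C9. C6-C9 rises to a double bond, which gives vinyl alcohol, `[CH2:9]=[CH:6]O`, with one hydrogen and the hydroxyl group on C6. C1-C3 drops to a single bond, which gives propylamine, `C[CH2:3][CH2:1]N`, with two hydrogens on each of C1 and C3.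

Both barriers are electronic energies in the gas phase, counted from the separated molecules, on geometries from B3LYP-D3(BJ)/def2-SVP. From B3LYP/def2-SVP to B3LYP-D3(BJ)/def2-SVP this step's barrier goes from 52.9 kcal/mol to 45.7 kcal/mol: by -7.2 kcal/mol. Of its class 71 steps are computed alike: for them that move has a median of -5.7 kcal/mol, and eight of ten lie between -6.9 kcal/mol and -4.7 kcal/mol: this step lies under the lower end of that span. A next step of this class computed alike: its barrier at B3LYP/def2-SVP plus the class's median, give or take 1.2 kcal/mol, is what to expect at B3LYP-D3(BJ)/def2-SVP: it held in eight of ten or more of these steps. On this step itself 52.9 kcal/mol with the median added gives 47.2 kcal/mol, 1.5 kcal/mol from the 45.7 kcal/mol at B3LYP-D3(BJ)/def2-SVP: outside that allowance; taken as it is, the barrier at B3LYP/def2-SVP misses that at B3LYP-D3(BJ)/def2-SVP by 7.2 kcal/mol; this step is one of the 71 steps counted.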